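`CCOC(=O)[C:4]1=[C:3](C(=O)OC)[CH2:7][S:9](=O)(=O)[CH2:6]1>>CCOC(=O)[C:4]([C:3](C(=O)OC)=[CH2:7])=[CH2:6].O=[S:9]=O`

Bonds to make and break here: C7-S9 and C6-S9 break, and no new bond joins two atoms that were apart in the reactant. S9 leaves with both of its oxygens as sulfur dioxide.

Note to self on the starting material: it is a five-membered ring of four carbons and one sulfur, a cyclic sulfone with one carbon-carbon double bond in the ring. Going round once from sulfur: S9 is bonded to the methylene carbon C7, C7 to C3, C3 to C4 by the ring double bond, C4 to the methylene carbon C6, and C6 back to S9. Each of the two oxygens on S9 is drawn doubly bonded to it. The substituents sit on the double-bond carbons: C3 carries a methyl ester group and C4 an ethyl ester group, each joined to the ring through its carbonyl carbon. C6 and C7 carry hydrogens alone besides their ring bonds.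

The other product is an open-chain diene. In it, C7-C3 rises to a double bond, C4-C6 rises to a double bond, and C3-C4 drops to a single bond, which leaves C6 and C7 as methylene ends.

This reaction's class has a card (the numbers of one class's reactions, counted together), which rests on 32 reactions of our own computing; each is, as drawn, a cheletropic loss of sulfur dioxide from a 3-sulfolene to a diene; these reactions all start from a 3,4-disubstituted 3-sulfolene with a methoxy, methoxycarbonyl, phenyl or trifluoromethyl group on a double-bond carbon of the ring; their size: 14 to 20 non-hydrogen atoms in all. From member to member of the card the group on the other double-bond carbon changes. Electronic energies throughout, at ωB97M-V/def2-TZVP//B3LYP-D3(BJ)/def2-SVP in the gas phase; barriers are measured from the minimum at the reactant end of the path. Half of the card's barriers lie under 33.7 kcal/mol, half over it; the middle eight tenths reach from 33.2 kcal/mol to 35.6 kcal/mol. The card's test on itself: each member is left out in turn and given the median of the others; the mean absolute error is 1.3 kcal/mol, and 81% of the estimates lie within two kcal/mol. The other members' median gives this reaction 33.6 kcal/mol. Calculated, this reaction's barrier is 35.1 kcal/mol. Against the card's middle eight tenths this barrier lies inside the span. The estimate came out 1.5 kcal/mol too low, a miss about as large as the card's mean error of 1.3 kcal/mol. The card tells the two breaking bonds by their length: in each of its reactions the shorter one and the longer one; at the saddle point, eight of ten of the card's reactions show the shorter breaking bond (C7-S9 here) at 2.09 Å to 2.30 Å; estimate 2.22 Å, calculation 2.30 Å; eight of ten of the card's reactions show the longer breaking bond (C6-S9 here) at 2.35 Å to 2.45 Å; estimate 2.41 Å, calculation 2.37 Å.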